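Start with what hangs on the two alkenes. The starting material `C/[CH:9]=[CH:7]/[CH2:1][CH2:3]/[CH:8]=[CH:5]/c1ccc(Br)cc1` has a pair of double bonds, both drawn trans, joined through the two methylene carbons C1 and C3. C9, at the end of one alkene, carries a methyl group. C5, at the end of the other, carries the bromophenyl ring. C7 and C8 sit between those substituted ends and the methylene link, and neither has a substituent of its own.

The drawn step is `C/[CH:9]=[CH:7]/[CH2:1][CH2:3]/[CH:8]=[CH:5]/c1ccc(Br)cc1>>C[C@@H:9]([CH:7]=[CH2:1])[C@H:5](c1ccc(Br)cc1)[CH:8]=[CH2:3]`. The two substituted carbons meet: C9-C5 forms, and the link in the middle goes, as C1-C3 breaks. C7-C1 and C3-C8 each rise to a double bond, while C9-C7 and C8-C5 each drop to a single bond. The product has C9 and C5 as neighbours, each bearing a vinyl group, with the methyl group on C9 and the bromophenyl ring on C5.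

The step drawn here, read from left to right, is a Cope rearrangement. The saddle point in the calculation has the reacting atoms in a ring of six atoms, a boat.

How high is that saddle point, and what does the answer depend on? Counted from where, by which method, in which surroundings? And where does the step end up?

Throughout, unless something else is named, an energy here is an electronic energy at ωB97M-V/def2-TZVP on geometries from B3LYP-D3(BJ)/def2-SVP in the gas phase and a barrier is counted from the reactant at its lowest located minimum. With those terms the step has a barrier of 47.5 kcal/mol in electronic energy above the reactant at its lowest located minimum at ωB97M-V/def2-TZVP//B3LYP-D3(BJ)/def2-SVP in the gas phase.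

The same saddle point can also be read from the foot of its own path, and that reading is a barrier of 47.3 kcal/mol in electronic energy above the minimum at the reactant end of the path at ωB97M-V/def2-TZVP//B3LYP-D3(BJ)/def2-SVP in the gas phase.

Now change the method and leave the structures alone. Keeping the structures of the saddle point and of the minima on both sides as B3LYP-D3(BJ)/def2-SVP gave them, the barrier in electronic energy above the reactant at its lowest located minimum in the gas phase is 39.5 kcal/mol at B3LYP-D3(BJ)/def2-SVP, 46.4 kcal/mol at B3LYP/6-31G(d), 38.5 kcal/mol at B3LYP-D3(BJ)/def2-TZVP, 47.1 kcal/mol at M06-2X/6-31G(d) and 47.5 kcal/mol at ωB97M-V/def2-TZVP. Each of the other methods can then be held against the one that built the structures. Going through them, set against B3LYP-D3(BJ)/def2-SVP, B3LYP/6-31G(d)//B3LYP-D3(BJ)/def2-SVP raises the barrier, counted from the reactant at its lowest located minimum, by 6.9 kcal/mol; both barriers are in electronic energy in the gas phase. Next, set against B3LYP-D3(BJ)/def2-SVP, M06-2X/6-31G(d)//B3LYP-D3(BJ)/def2-SVP raises the barrier, counted from the reactant at its lowest located minimum, by 7.6 kcal/mol; both barriers are in electronic energy in the gas phase. The last comparison of this kind is that set against B3LYP-D3(BJ)/def2-SVP, B3LYP-D3(BJ)/def2-TZVP//B3LYP-D3(BJ)/def2-SVP moves the barrier, counted from the reactant at its lowest located minimum, by 1.0 kcal/mol: the two values count as about the same; both barriers are in electronic energy in the gas phase.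

Last come the surroundings, with two continuum models for each of two solvents. For the first solvent, the barrier, counted from the reactant at its lowest located minimum, moves by 0.1 kcal/mol on the way from the gas phase into a conductor-like polarizable continuum model of toluene, at B3LYP-D3(BJ)/def2-SVP, in electronic energy: the two values count as about the same. Its second model gives this: the barrier, counted from the reactant at its lowest located minimum, rises by 1.4 kcal/mol on the way from the gas phase into the SMD (solvation model based on density) continuum model of toluene, at B3LYP-D3(BJ)/def2-SVP, in electronic energy. For the other solvent, the barrier, counted from the reactant at its lowest located minimum, moves by 0.3 kcal/mol on the way from the gas phase into a conductor-like polarizable continuum model of acetonitrile, at B3LYP-D3(BJ)/def2-SVP, in electronic energy: the two values count as about the same. Its second model brings the last of these entries: the barrier, counted from the reactant at its lowest located minimum, moves by 0.8 kcal/mol on the way from the gas phase into the SMD (solvation model based on density) continuum model of acetonitrile, at B3LYP-D3(BJ)/def2-SVP, in electronic energy: the two values count as about the same.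

That leaves the far end of the path, the product with its two vinyl groups.

The step has a reaction energy that comes to 5.1 kcal/mol in electronic energy between the minima at the two ends of the path at ωB97M-V/def2-TZVP//B3LYP-D3(BJ)/def2-SVP in the gas phase. It also has a reaction energy that comes to 8.0 kcal/mol in electronic energy between the minima at the two ends of the path at B3LYP-D3(BJ)/def2-SVP in the gas phase.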